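In the step `CC(C)C/[N:3]=[C:1](\C)[O:2][C:7](C)=O>>CC(C)C[N:3]([C:7](C)=O)[C:1](C)=[O:2]`, an isobutyl group sits on N3 and a methyl group on C1. As drawn, from left to right, this step is a Mumm rearrangement. In the reactant, C1 carries its methyl group, a double bond to N3 and a single bond to O2. N3 has two neighbours: C1 and the methylene carbon of the isobutyl group. O2 bridges C1 and C7. C7 is the carbonyl carbon of an acetyl group, with a methyl group and a doubly bonded oxygen of its own. O2 and N3 are both bonded to C1, and the acetyl group stands on O2. The acetyl group changes its point of attachment from O2 to N3: the N3-C7 bond forms and the O2-C7 bond breaks. C1-O2 rises to a double bond, and C1-N3 drops to a single bond. In the product, N3 has three neighbours and bears the isobutyl group and two acetyl groups, and O2 is the carbonyl oxygen on C1. The two barriers told here count from the reactant at its lowest located minimum; in this class one molecule passes through the saddle point; all at B3LYP-D3(BJ)/def2-SVP in the gas phase, the geometries and harmonic frequencies too. The energy that vibrations keep at absolute zero, the zero-point energy, differs between starting point and saddle point: that difference is added to the electronic barrier. The correction of -1.0 kcal/mol carries this step's electronic barrier, 18.3 kcal/mol, to the barrier with zero-point energy, 17.3 kcal/mol. -0.8 kcal/mol is the median correction over 155 of the class's steps, and -1.1 kcal/mol to -0.6 kcal/mol holds four in five of them; the step told here lies inside that range. On a further step of the class take 0.8 kcal/mol off the electronic barrier and keep a margin of 0.3 kcal/mol: that held in at least four of five counted steps. Here: 17.5 kcal/mol with the median correction, 17.3 kcal/mol by the calculation: 0.2 kcal/mol apart, inside the margin.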